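In `C[O:2][C:3][CH2:1]c1cccc(C(F)(F)F)c1>>C[O:2]/[CH:3]=[CH:1]\c1cccc(C(F)(F)F)c1`, the carbene carbon C3 bears a methoxy group, bonded through O2, and has C1 as its one carbon neighbour. C1 is a methylene carbon that carries two hydrogens, H1 among them, and a phenyl ring, and that ring has a trifluoromethyl group at the meta position relative to C1. The step drawn here, read from left to right, is a 1,2-shift of hydrogen in a singlet carbene. The reactant `C[O:2][C:3][CH2:1]c1cccc(C(F)(F)F)c1` is neutral, with no formal charge on any atom. As drawn, C3 has two neighbours, O2 and C1, and holds no hydrogen, while C1 has four neighbours: C3, one carbon of the ring, H1 and a second hydrogen. O2 carries the methyl group as its other substituent. The atom that moves is H1: it starts on C1 and ends on C3, two atoms directly bonded to each other, so its path spans a single carbon-carbon bond. C1-H1 breaks and H1-C3 forms, which makes one bond formed and one broken, and C1-C3 rises to a double bond. The six carbons of the ring, its trifluoromethyl group and the methyl group lie outside the bonds that change. The product `C[O:2]/[CH:3]=[CH:1]\c1cccc(C(F)(F)F)c1` is an enol ether in which C3 now bears the former H1 and the methoxy group, and C1 bears the ring and its remaining hydrogen; as drawn, the methoxy group and the ring stand cis across the new double bond. Geometries from B3LYP-D3(BJ)/def2-SVP; on them electronic energies in the gas phase, barriers from the reactant at its lowest located minimum. This step's barrier is 23.4 kcal/mol at B3LYP/def2-SVP and 23.2 kcal/mol at B3LYP-D3(BJ)/def2-SVP: it moves by -0.2 kcal/mol. For that change the class's median is +0.3 kcal/mol over 117 steps computed alike; eight of ten lie between 0.0 kcal/mol and +1.3 kcal/mol; this step lies under the lower end of that span. The class's median move, +0.3 kcal/mol, is small: what counts on a next step of this class computed alike is the allowance: the barrier at B3LYP/def2-SVP with the median added came within 1.0 kcal/mol of the barrier at B3LYP-D3(BJ)/def2-SVP in eight of ten or more of these steps. For this step too the sum came within the allowance: 23.7 kcal/mol, 0.5 kcal/mol from its barrier at B3LYP-D3(BJ)/def2-SVP; that allowance is the span's longer side: a step can lie beyond the nearer end of the span and within the allowance; with nothing added the two barriers lie 0.2 kcal/mol apart; this step is one of the 117 steps counted.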